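`Cl[C:5]#[N+:7][N-:9]c1ccccc1.C1COC([C:1]#[CH:3])O1`

Chlorine sits on C5 and a phenyl ring on N9 in `Cl[C:5]#[N+:7][N-:9]c1ccccc1`, a neutral three-atom chain drawn with a triple bond from C5 to N7, a formal positive charge on N7 and a formal negative charge on N9. Between the two end atoms stands N7, which bears no group of its own. The partner `C1COC([C:1]#[CH:3])O1` is an alkyne whose terminal carbon C3 bears a hydrogen atom. Its inner carbon C1 is joined to a dioxolane ring, through the ring carbon that lies between the two oxygen atoms. That ring has five atoms, three carbons and two oxygens. The two ends of the chain add across the alkyne: C5 bonds to C1 and N9 bonds to C3, which brings the chlorine-bearing carbon onto the carbon that carries the dioxolane ring, and the phenyl-bearing nitrogen onto the carbon that carries hydrogen. C5-N7 and C1-C3, each triple as drawn, each drop to a double bond. The product `Cl[c:5]1[n:7][n:9](-c2ccccc2)[cH:3][c:1]1C1OCCO1` holds a new five-membered ring of C5, N7, N9, C3 and C1, in which C5 bears the chlorine, N9 the phenyl ring, C3 its hydrogen and C1 the dioxolane ring.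

This reaction's class has a card (the numbers of one class's reactions, counted together), which rests on 31 reactions of our own computing; each is, as drawn, a 1,3-dipolar cycloaddition of a nitrile imine to an alkyne; they all pair a nitrile imine with a terminal alkyne; of each the card counts the path that bonds the substituted carbon of the alkyne to the carbon end of the dipole. The level is ωB97M-V/def2-TZVP//B3LYP-D3(BJ)/def2-SVP in the gas phase, the energies are electronic, and a barrier counts from the complex of the two partners. The card's median barrier is 12.0 kcal/mol, and eight of ten of its barriers lie between 9.3 kcal/mol and 14.0 kcal/mol. Estimating each member by the median of all the others gives a mean absolute error of 1.7 kcal/mol, and 65% of the members come out within two kcal/mol. Left out in its turn, this reaction is given 12.0 kcal/mol. The calculation on this reaction itself puts the barrier at 7.0 kcal/mol. Among the card's barriers this one lies under the lower end of the span that holds eight of ten. The estimate stands 5.0 kcal/mol too high, which is larger than the 1.7 kcal/mol that the card errs by on the mean. At the saddle point, in eight of ten of the card's reactions C5-C1 measures between 2.32 Å and 2.47 Å; the card's estimate is 2.37 Å, the calculated length 2.38 Å; in eight of ten of the card's reactions N9-C3 measures between 2.27 Å and 2.48 Å; the card's estimate is 2.39 Å, the calculated length 2.48 Å.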